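I start with the bonds, and I read them off this reaction: `[H]/N=[C:2](\[C:7](=O)O)[CH:9](C)[N:5](C)C>>C[CH:9]=[C:2]=N.C[N:5](C)[C:7](=O)O`. N5-C7 has to form. C7-C2 has to break, and so does C9-N5. C9-C2 rises to a double bond.

Now I walk through the structures. C2 carries the imine nitrogen, the carboxyl carbon C7 and C9. C9 carries a methyl group and N5, and N5 carries two methyl groups of its own. On the product side, C2 is double-bonded to both C9 and the nitrogen, in `C[CH:9]=[C:2]=N`. N5 now stands on C7, in `C[N:5](C)[C:7](=O)O`, and C7 keeps both of its oxygens. So one molecule becomes two. At the saddle point the reacting atoms form a ring of four atoms: C2, C7, N5 and C9.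

I fix the geometry next. The saddle point and the minima on both sides were optimised at B3LYP-D3(BJ)/def2-SVP. Every other level here is a single point on those geometries. That leaves me with three questions. How high is the barrier? What is the reaction energy? What does each of the other levels give for these two quantities?

The level is B3LYP-D3(BJ)/def2-SVP in the gas phase and the energies are given in electronic energy, unless something else is named; a barrier is counted from the minimum at the reactant end of the path. The calculation gives a barrier of 68.0 kcal/mol in electronic energy above the minimum at the reactant end of the path at B3LYP-D3(BJ)/def2-SVP in the gas phase. Beside it stands a 2.5 kcal/mol reaction energy in electronic energy between the minima at the two ends of the path at B3LYP-D3(BJ)/def2-SVP in the gas phase.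

I keep the basis set and turn to the next level. What is the barrier there? I get a barrier of 69.0 kcal/mol in electronic energy above the minimum at the reactant end of the path at B3LYP/def2-SVP//B3LYP-D3(BJ)/def2-SVP in the gas phase. For the reaction I write down a 0.8 kcal/mol reaction energy in electronic energy between the minima at the two ends of the path at B3LYP/def2-SVP//B3LYP-D3(BJ)/def2-SVP in the gas phase.

Now I change the functional and the basis set. What is the barrier now? My next entry is a barrier of 73.5 kcal/mol in electronic energy above the minimum at the reactant end of the path at M06-2X/def2-TZVP//B3LYP-D3(BJ)/def2-SVP in the gas phase. The reaction entry is a 2.7 kcal/mol reaction energy in electronic energy between the minima at the two ends of the path at M06-2X/def2-TZVP//B3LYP-D3(BJ)/def2-SVP in the gas phase. I set this beside the level of the geometry. Going from B3LYP-D3(BJ)/def2-SVP to M06-2X/def2-TZVP//B3LYP-D3(BJ)/def2-SVP, in electronic energy in the gas phase, raises the barrier, counted from the minimum at the reactant end of the path, by 5.5 kcal/mol.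

One level remains. What does it give for the barrier? I note a barrier of 73.5 kcal/mol in electronic energy above the minimum at the reactant end of the path at ωB97M-V/def2-TZVP//B3LYP-D3(BJ)/def2-SVP in the gas phase. For the reaction I note a 5.1 kcal/mol reaction energy in electronic energy between the minima at the two ends of the path at ωB97M-V/def2-TZVP//B3LYP-D3(BJ)/def2-SVP in the gas phase. Again I set it beside the level of the geometry. Going from B3LYP-D3(BJ)/def2-SVP to ωB97M-V/def2-TZVP//B3LYP-D3(BJ)/def2-SVP, in electronic energy in the gas phase, raises the barrier, counted from the minimum at the reactant end of the path, by 5.5 kcal/mol.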